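The bonds to be made and broken in `CC[C@@H:7](C(F)(F)F)[C:2](=O)[CH:9]=[N+:3]=[N-:1]>>CC[C@@H:7](C(F)(F)F)[CH:9]=[C:2]=O.[N:3]#[N:1]` are three: C7-C9 forms, and C7-C2 and C9-N3 break. The step drawn here, read from left to right, is a Wolff rearrangement.

What is the reactant? It is a single open-chain molecule, a diazo ketone. C2 is the carbonyl carbon, and it carries its oxygen and two carbon neighbours, C7 and C9. C9 bears one hydrogen and the diazo group, in which N3 has a formal positive charge and the terminal N1 a formal negative charge.

What sits at C7? This atom is a stereocentre. It bears one hydrogen, an ethyl group and a trifluoromethyl group, and its fourth bond runs to C2. All three of these substituents stay on C7 in the step as drawn, and they are the same three on both sides.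

What does the step make? Two molecules stand on the right. One is dinitrogen, `[N:3]#[N:1]`, built from N3 and N1. The N3-N1 bond is drawn double in the reactant and triple here, and both nitrogens are drawn neutral. The other is the ketene `CC[C@H:7]([CH:9]=[C:2]=O)C(F)(F)F`. In it C2-C9 rises to a double bond, C2 bears its oxygen and C9, and C9 bears C7 and its hydrogen. The drawing gives C7 the same arrangement on both sides, with C9 in the place that C2 held.

Geometries from B3LYP-D3(BJ)/def2-SVP; on them electronic energies in the gas phase, barriers from the reactant at its lowest located minimum. Between M06-2X/def2-TZVP and ωB97M-V/def2-TZVP this step's barrier moves by -4.1 kcal/mol: from 38.1 kcal/mol to 34.0 kcal/mol. That move has a median of -4.0 kcal/mol in its class (97 steps computed alike) and runs from -4.3 kcal/mol to -3.7 kcal/mol in eight of ten: this step lies inside that span. For a next step of this class computed alike: add the class's median to the barrier at M06-2X/def2-TZVP and allow for 0.3 kcal/mol: so near the sum came to the barrier at ωB97M-V/def2-TZVP in eight of ten or more of these steps. For this step too the sum came within the allowance: 34.1 kcal/mol, 0.1 kcal/mol from its barrier at ωB97M-V/def2-TZVP.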